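`C[NH:2][CH:6]=O.C/[N:3]=[N:4]/N>>C[N:3]([N:4](N)[CH:6]=O)[NH:2]C` Two bonds form here, N4-C6 and N3-N2, and one breaks, N2-C6. As drawn, a formamide with a methyl group on nitrogen meets a chain of three nitrogens that holds a double bond between a methyl end and an amino end. The amide's two parts end up on the two nitrogens of that double bond. In the calculation, the reactant end of the path is one complex in which the two partners lie side by side.

Atom by atom, the IAO charge, at B3LYP-D3(BJ)/def2-SVP, in e at the reactant end of the path, then at the transition state, then at the product end: C6 0.31, 0.29, 0.28; N2 -0.30, -0.25, -0.33; N3 -0.25, -0.04, -0.08; N4 -0.04, -0.13, -0.02. N3 is the nitrogen of the double bond that carries the methyl group, and it is the one that picks up the methylamino nitrogen N2. For the labelled atoms, the largest shift toward positive charge among the labelled atoms on the way to the transition state is N3's: 0.21 e. By the transition state the larger part of the shift in charge on the labelled atoms has taken place. One partner is the formamide, the other the three-nitrogen chain, and between them neither partner's net charge reaches 0.05 e at the transition state.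

Again reactant end, transition state, product end of the path: the Wiberg orders (IAO basis, at B3LYP-D3(BJ)/def2-SVP) of the bonds that change: N4-C6 0.00, 0.61, 1.18; N3-N2 0.00, 0.53, 0.96; N2-C6 1.28, 0.75, 0.01; N4-N3 1.73, 1.28, 1.00. The reacting atoms N2, N3, N4 and C6 make a ring of four at the transition state, with the formyl carbon C6 placed between the nitrogen it leaves and the nitrogen it joins. N3-N2 makes up 71% of the stretching of the three forming and breaking bonds in the transition state's imaginary mode (578i cm-1): the largest share. N3 sits at the end of two of the changing bonds, one to its double-bond neighbour N4 and one to the incoming N2. Added up over the changing bonds that end at one atom, the Wiberg orders at the reactant end of the path, at the transition state and at the product end come to: N3 (N3-N2 and N4-N3): 1.73, 1.81, 1.96, at the transition state neither lowest nor highest by as much as 0.10. For the swap of the formyl group from N2 to N4 through this ring, the calculation gives a 72.4 kcal/mol barrier in electronic energy above the separated molecules at ωB97M-V/def2-TZVP//B3LYP-D3(BJ)/def2-SVP in the gas phase.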